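Two molecules meet here. In `c1ccc([N+:1](=[CH2:8])[O-:7])cc1` the phenyl ring sits on N1, and N1 also carries O7 and the methylene end C8, with a formal positive charge on N1 and a formal negative charge on O7. C8 carries two hydrogens and no other group, so the phenyl ring on N1 is the one substituent on the dipole. In `O=C1OC(=O)[CH:6]=[CH:5]1` the two alkene carbons C5 and C6 each bear one hydrogen, and each is bonded to a carbonyl carbon of the anhydride ring. That ring has five atoms as drawn, and its ring oxygen joins the two carbonyl carbons.

Which bonds must change? The reaction as drawn is `c1ccc([N+:1](=[CH2:8])[O-:7])cc1.O=C1OC(=O)[CH:6]=[CH:5]1>>O=C1OC(=O)[C@@H:6]2[O:7][N:1](c3ccccc3)[CH2:8][C@H:5]12`. C8-C5 forms and O7-C6 forms, so a new ring of five atoms closes through C8, N1, O7, C6 and C5. C8-N1 drops to a single bond, and C5-C6 drops to a single bond. The new ring shares C5-C6 with the anhydride ring.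

Is there a fork, when the same atoms pair up on both sides? There is, and it goes by name. On path 2 the transition state is exo: the rest of the alkene's ring, the ring that holds C5 and C6, points away from the dipole's middle atom, N1. On path 1 it is endo: that ring points to the side of N1. Path 2 leads to `O=C1OC(=O)[C@@H]2ON(c3ccccc3)C[C@H]12`, and path 1 leads to `O=C1OC(=O)[C@@H]2CN(c3ccccc3)O[C@H]12`. These two drawings are mirror images, and each path gives both enantiomers.

Which of the two should have the lower barrier? The forecaster reasoned that any attraction between the anhydride carbonyls and the dipole on the endo path would be weak. It reasoned, mistakenly, that the nitrone had no extended conjugated system for those carbonyls to overlap with, though the phenyl ring on N1 is in fact conjugated with the C8-N1 double bond. The forecaster thought that the endo shape would bring the anhydride oxygens close to the nitrogen and oxygen of the dipole and push the anhydride ring against the phenyl ring. The forecaster thought that the exo shape would avoid both at no electronic cost. The forecaster expected that path 2 would have the lower barrier.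

Unless the sentence names something else, read every energy as electronic energy at ωB97M-V/def2-TZVP on geometries from B3LYP-D3(BJ)/def2-SVP in the gas phase and every barrier as measured from the separated molecules. The blind forecast that path 2 would have the lower barrier does not hold: the barrier in electronic energy above the separated molecules at ωB97M-V/def2-TZVP//B3LYP-D3(BJ)/def2-SVP in the gas phase on path 2, 2.5 kcal/mol, and that on path 1, 1.9 kcal/mol, are about the same.

What do the two saddle points look like? The bond orders are of Wiberg's kind, in the IAO basis, at B3LYP-D3(BJ)/def2-SVP. On path 2 the optimised structure has C8-C5 at 2.14 Å and O7-C6 at 2.09 Å at the transition state of path 2. The two forming bonds have made 38% of their change in bond order on average. Path 1 has C8-C5 at 2.09 Å and O7-C6 at 2.14 Å at the transition state of path 1. The two forming bonds have made 37% of their change in bond order on average.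

How far apart do the two barriers stand? The barrier in electronic energy above the separated molecules at ωB97M-V/def2-TZVP//B3LYP-D3(BJ)/def2-SVP in the gas phase of path 1 and that of path 2 lie 0.6 kcal/mol apart, which counts as about the same. Path 1 and path 2 lie too close to name a winner.

In what do the two transition states differ? One question concerns the bond to the methylene end: C8-C5 at the transition state of path 1, 2.09 Å, is shorter than that bond at the transition state of path 2, 2.14 Å. For the bond to the oxygen, O7-C6 at the transition state of path 2, 2.09 Å, is shorter than that bond at the transition state of path 1, 2.14 Å. How evenly the two bonds form is a separate matter: the synchronicity at the transition state of path 2, 0.91, is larger than that at the transition state of path 1, 0.84. On how far they have come, the mean share of their change in bond order that the two forming bonds have made at the transition state of path 2, 38%, and that at the transition state of path 1, 37%, are about the same. As for the position along the path, the transition state is early in both paths.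

What of the products? The reaction energy in electronic energy between the separate, relaxed molecules of the two sides at ωB97M-V/def2-TZVP//B3LYP-D3(BJ)/def2-SVP in the gas phase on path 2, -36.6 kcal/mol, and that on path 1, -37.2 kcal/mol, are about the same. The gap between the two enantiomers can only come from the conformers computed. One comparison remains, on the geometries themselves: the barrier in electronic energy above the separated molecules at B3LYP-D3(BJ)/def2-SVP in the gas phase on path 2, -3.4 kcal/mol, is higher than that on path 1, -5.2 kcal/mol.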